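Which groups sit at the reacting atoms of `COC[N+:1](=[CH2:9])[B-:8](F)(F)[CH2:7]/[CH:5]=[CH:3]/C>>COC[N:1]([CH2:9][C@H:3](C)[CH:5]=[CH2:7])[B:8](F)F`? N1 carries a methoxymethyl group, B8 and, through a double bond, the methylene carbon C9. B8 carries two fluorines and the methylene carbon C7. C7 is joined to C5, which is double-bonded to C3, and C3 bears a methyl group and a hydrogen. The formal charges are plus on N1 and minus on B8.

The step drawn here, read from left to right, is a transfer of the allyl group from boron to the imine carbon within the adduct of an allylborane with an imine, over a ring of six, giving an aminoborane.

Which bonds change, and between which atoms? C3-C9 forms and C7-B8 breaks. C5-C7 rises to a double bond. C3-C5 drops to a single bond, and N1-C9 drops to a single bond.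

What shape do the reacting atoms take at the saddle point? They form a ring of six atoms, a boat.

What is new in the product, `[CH2:7]=[CH:5][C@@H:3](C)[CH2:9][N:1](COC)[B:8](F)F`? C3 now bears the methyl group, a hydrogen, C9 and C5, and it is a stereocentre. C7 is the methylene end of a vinyl group. N1 and B8 bear no formal charge.

The geometries come from B3LYP-D3(BJ)/def2-SVP; the barriers, electronic energies in the gas phase, count from the reactant at its lowest located minimum. This step's barrier is 12.7 kcal/mol at M06-2X/def2-TZVP and 13.5 kcal/mol at ωB97M-V/def2-TZVP: it moves by +0.8 kcal/mol. In its class 192 steps are computed alike, median move +0.9 kcal/mol; eight of ten are found in the span from +0.5 kcal/mol to +1.2 kcal/mol: this step lies inside that span. Take the barrier at M06-2X/def2-TZVP of a next step computed alike and add the median of its class; the barrier at ωB97M-V/def2-TZVP should lie within 0.4 kcal/mol of that: among the steps counted the allowance covered eight of ten or more. Taken as it is, this step's barrier at M06-2X/def2-TZVP misses the one at ωB97M-V/def2-TZVP by 0.8 kcal/mol; the sum with the median is 13.6 kcal/mol, 0.1 kcal/mol the distance left: within the allowance. The 192 steps counted include this step.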